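In the step `CN(C)/[CH:8]=[CH:2]/[CH:6]=[CH2:7].FC(F)[CH:3]=[O:5]>>CN(C)[C@H:8]1[CH:2]=[CH:6][CH2:7][O:5][C@@H:3]1C(F)F`, the dimethylamino group sits on C8, at one end of the four-carbon chain, and C7 at the other end is a bare methylene. On the other partner the difluoromethyl group sits on C3, the carbon doubly bonded to O5.

The step drawn here, read from left to right, is a hetero-Diels-Alder reaction of a diene with a heterodienophile.

Two bonds form, C8-C3 and C7-O5, and they close a six-membered ring holding one oxygen, with the two substituents on the neighbouring carbons C8 and C3. C2-C6 rises to a double bond. C8-C2, C6-C7 and C3-O5 each drop to a single bond.

The forecaster reasoned that the dimethylamino group would push electron density into the diene and that the difluoromethyl group would pull density out of the aldehyde. It expected a barrier lower than for an unactivated diene and carbonyl. The forecaster argued that the connectivity would not exploit the donor fully. The forecaster reasoned that the strong carbon-oxygen pi bond would make the step less exothermic than an all-carbon case. It expected the new carbon-oxygen sigma bond and the relief of the electron-poor aldehyde to make the step clearly downhill.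

The saddle point in the calculation is exo, with six reacting atoms in its ring. To put numbers on the step, what follows is electronic energy at ωB97M-V/def2-TZVP on geometries from B3LYP-D3(BJ)/def2-SVP in the gas phase, with each barrier counted from the separated molecules, wherever nothing else is named. The climb to that saddle point comes to a barrier of 25.8 kcal/mol at ωB97M-V/def2-TZVP//B3LYP-D3(BJ)/def2-SVP in the gas phase, in electronic energy, above the separated molecules.

The blind forecast of 21.0 kcal/mol for the barrier in electronic energy above the separated molecules at ωB97M-V/def2-TZVP//B3LYP-D3(BJ)/def2-SVP in the gas phase turned out 4.8 kcal/mol too low.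

Zero-point energy is the first term to enter, and with it the calculation has a barrier of 27.8 kcal/mol at ωB97M-V/def2-TZVP//B3LYP-D3(BJ)/def2-SVP in the gas phase, in electronic energy with zero-point energy, above the separated molecules.

The enthalpy of activation is the difference in enthalpy between the saddle point and the starting point at the chosen temperature. For this step it appears as a barrier of 26.7 kcal/mol at ωB97M-V/def2-TZVP//B3LYP-D3(BJ)/def2-SVP in the gas phase, in enthalpy, above the separated molecules.

Free energy then enters as a barrier of 41.5 kcal/mol at ωB97M-V/def2-TZVP//B3LYP-D3(BJ)/def2-SVP in the gas phase, in free energy (harmonic, 1 atm), above the separated molecules. Treating the low modes after Grimme yields a barrier of 42.1 kcal/mol at ωB97M-V/def2-TZVP//B3LYP-D3(BJ)/def2-SVP in the gas phase, in free energy (low modes after Grimme, 1 atm), above the separated molecules. The standard state is the remaining choice, and the harmonic treatment there stands at a barrier of 39.6 kcal/mol at ωB97M-V/def2-TZVP//B3LYP-D3(BJ)/def2-SVP in the gas phase, in free energy (harmonic, 1 M), above the separated molecules. The Grimme treatment in that state stands at a barrier of 40.2 kcal/mol at ωB97M-V/def2-TZVP//B3LYP-D3(BJ)/def2-SVP in the gas phase, in free energy (low modes after Grimme, 1 M), above the separated molecules.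

Where does the count begin? The two partners also form a complex, and this minimum at the reactant end of the path is a starting point of its own. From it the calculation reaches a barrier of 27.1 kcal/mol at ωB97M-V/def2-TZVP//B3LYP-D3(BJ)/def2-SVP in the gas phase, in electronic energy, above the complex of the two partners. The same zero carries a barrier of 30.0 kcal/mol at ωB97M-V/def2-TZVP//B3LYP-D3(BJ)/def2-SVP in the gas phase, in free energy (low modes after Grimme, 1 atm), above the complex of the two partners.

The step ends with a reaction energy of -23.1 kcal/mol at ωB97M-V/def2-TZVP//B3LYP-D3(BJ)/def2-SVP in the gas phase, in electronic energy, between the minima at the two ends of the path. The geometry level has a reaction energy of -17.8 kcal/mol at B3LYP-D3(BJ)/def2-SVP in the gas phase, in electronic energy, between the minima at the two ends of the path. The two sides also show a reaction energy of -24.4 kcal/mol at ωB97M-V/def2-TZVP//B3LYP-D3(BJ)/def2-SVP in the gas phase, in electronic energy, between the separate, relaxed molecules of the two sides.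

The blind forecast of -24.0 kcal/mol for the reaction energy in electronic energy between the separate, relaxed molecules of the two sides at ωB97M-V/def2-TZVP//B3LYP-D3(BJ)/def2-SVP in the gas phase turned out 0.4 kcal/mol too high, which counts as a hit.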